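Start by looking at which groups sit around the reacting atoms in `CCC[C:7]#[N+:6][N-:5][C:9](C(C)(C)C)=[O:8]>>CCC[c:7]1[n:6][n:5][c:9](C(C)(C)C)[o:8]1`. C7 carries a propyl chain and is joined to N6, which bears the positive formal charge. N5 bears the negative formal charge and links N6 to C9. C9 holds a tert-butyl group and the carbonyl oxygen O8. What has to change? The bond C7-O8 forms, and that closes the ring. C9-O8 drops to a single bond, C7-N6 drops from a triple to a double bond, and N5-C9 gains double-bond character. The product has a five-membered ring of two carbons, two nitrogens and one oxygen.

The step drawn here, read from left to right, is a ring closure of an N-acyl nitrile imine to a 1,3,4-oxadiazole.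

So how high is the barrier, and how far does that number differ from level to level? You need to know where the structures come from. The saddle point and the minima on both sides were optimised at B3LYP-D3(BJ)/def2-SVP, and every other level you meet here is a single point on those structures. Unless something else is named, barriers are counted from the reactant at its lowest located minimum and given in electronic energy, in the gas phase, at B3LYP-D3(BJ)/def2-SVP.

What does the geometry's own level give? The calculation arrives at a barrier of 7.6 kcal/mol in electronic energy above the reactant at its lowest located minimum at B3LYP-D3(BJ)/def2-SVP in the gas phase. For the whole step, you have a -30.4 kcal/mol reaction energy in electronic energy between the reactant and the product, each at its lowest located minimum at B3LYP-D3(BJ)/def2-SVP in the gas phase.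

Now change the basis set alone. What do you get at B3LYP-D3(BJ)/6-31G(d)? The saddle point now stands at a barrier of 5.7 kcal/mol in electronic energy above the reactant at its lowest located minimum at B3LYP-D3(BJ)/6-31G(d)//B3LYP-D3(BJ)/def2-SVP in the gas phase. The whole step comes to a -34.5 kcal/mol reaction energy in electronic energy between the reactant and the product, each at its lowest located minimum at B3LYP-D3(BJ)/6-31G(d)//B3LYP-D3(BJ)/def2-SVP in the gas phase. In electronic energy in the gas phase, the change from B3LYP-D3(BJ)/def2-SVP to B3LYP-D3(BJ)/6-31G(d)//B3LYP-D3(BJ)/def2-SVP lowers the barrier, counted from the reactant at its lowest located minimum, by 1.9 kcal/mol.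

Next, go back to the original basis set and change the functional. What happens at ωB97X-D/def2-SVP? Here you find a barrier of 8.0 kcal/mol in electronic energy above the reactant at its lowest located minimum at ωB97X-D/def2-SVP//B3LYP-D3(BJ)/def2-SVP in the gas phase. The step as a whole comes to a -36.3 kcal/mol reaction energy in electronic energy between the reactant and the product, each at its lowest located minimum at ωB97X-D/def2-SVP//B3LYP-D3(BJ)/def2-SVP in the gas phase. In electronic energy in the gas phase, the change from B3LYP-D3(BJ)/def2-SVP to ωB97X-D/def2-SVP//B3LYP-D3(BJ)/def2-SVP moves the barrier, counted from the reactant at its lowest located minimum, by 0.4 kcal/mol: the two values count as about the same.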